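`CC1(C)[C@@H](C=O)[C@H:9]2[CH:1]=[CH:8][C@@H:3]1[C:5](=O)[O:7]2`

As drawn, a carbon with two methyl groups stands next to C3, and a carbon with an aldehyde group stands next to C9: `CC1(C)[C@@H](C=O)[C@H:9]2[CH:1]=[CH:8][C@@H:3]1[C:5](=O)[O:7]2>>O=[C:5]=[O:7].CC1(C)[C@@H](C=O)[CH:9]=[CH:1][CH:8]=[CH:3]1`.

As drawn, from left to right, this step is a retro-Diels-Alder loss of carbon dioxide from the bicyclic adduct of a 2-pyrone and an alkene.

What does the reactant hold? Its six-membered carbocycle runs through C3, C8, C1, C9 and the two substituted carbons, with a double bond between C1 and C8. Across this ring, C3 and C9 are joined by a lactone bridge: C3 is bonded to the carbonyl carbon C5, C9 to the ring oxygen O7, and C5 to O7. C3 and C9 each carry one hydrogen.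

Which bonds of the bridge change? C3-C5 breaks and C9-O7 breaks, which frees C5 and O7, along with the carbonyl oxygen, as carbon dioxide. O7-C5 rises to a double bond in that product.

What becomes of the carbocycle? C3-C8 rises to a double bond, C1-C9 rises to a double bond, and C8-C1 drops to a single bond, which makes the ring a cyclohexadiene.

A solvent model enters by single points alone, on the geometries optimised in the gas phase; barriers are told in electronic energy, at B3LYP-D3(BJ)/def2-SVP; a barrier is counted from the reactant at its lowest located minimum.

The barrier of this step is 34.5 kcal/mol in the gas phase, 32.3 kcal/mol in a conductor-like polarizable continuum model of acetonitrile: a change of -2.2 kcal/mol.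

Taking the 400 counted steps of the class together, this change of medium moves the barrier by -1.8 kcal/mol in the median; -2.4 kcal/mol to -0.8 kcal/mol covers eight of ten steps; this step is one of the counted; it lies within that span.

For a further step that belongs to this class, the class's rule gives that step's barrier in the conductor-like model of acetonitrile as the one in the gas phase less 1.8 kcal/mol, in most cases within 1.0 kcal/mol, the farthest that the span runs from its median; the margin is as wide as the shift scatters in the class and says nothing of a model's accuracy; at 1.0 kcal/mol the margin is over half of the median's 1.8 kcal/mol: the rule says which way the barrier shifts rather than how far.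

Taking this step as the case, 34.5 kcal/mol less 1.8 kcal/mol is 32.7 kcal/mol; the calculation in the conductor-like model of acetonitrile gives 32.3 kcal/mol; the two lie 0.4 kcal/mol apart, inside the margin; had nothing been taken off, 2.2 kcal/mol would lie between the two.

How often such an estimate holds was counted on some computed cases of the class; for further cases it may hold less often.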